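`CN(C)C(=O)c1cccc(-[c:4]2[n:1][s:8][c:7](=O)[o:3]2)c1`

A: Start with the ring. C4 carries an aryl group, and that aryl group has a dimethylamide group in the meta position. C4 is also bonded to N1 and O3. C7 carries a carbonyl oxygen and stands between S8 and O3.

B: And the step itself?

A: Here it is as drawn: `CN(C)C(=O)c1cccc(-[c:4]2[n:1][s:8][c:7](=O)[o:3]2)c1>>CN(C)C(=O)c1cccc([C:4]#[N+:1][S-:8])c1.O=[C:7]=[O:3]`.

As drawn, from left to right, this step is a loss of carbon dioxide from a 1,3,4-oxathiazol-2-one to a nitrile sulfide.

B: So which bonds go?

A: C4-O3 and S8-C7 break, so C7 leaves with O3 and its carbonyl oxygen. C4, N1 and S8 stay behind as the nitrile sulfide.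

B: Before any number, what should the climb look like?

A: The forecaster reasoned that the ring had to unravel with two bonds stretching at once. The forecaster judged that such a ring opening should need elevated temperatures.

B: And the energy balance?

A: The forecaster argued that expelling stable carbon dioxide and relieving a weak sulfur-carbon bond should help the step. A high-energy dipole with a weak nitrogen-sulfur linkage should pull the other way. Those two effects were expected to leave the step uphill on balance.

B: Then let us have the saddle point.

A: First the convention: unless something else is named, an energy here is an electronic energy at ωB97M-V/def2-TZVP on geometries from B3LYP-D3(BJ)/def2-SVP in the gas phase, and a barrier is counted from the reactant at its lowest located minimum. Counted so, the calculation arrives at a 40.6 kcal/mol barrier in electronic energy above the reactant at its lowest located minimum at ωB97M-V/def2-TZVP//B3LYP-D3(BJ)/def2-SVP in the gas phase. The blind forecast of 33.0 kcal/mol for the barrier in electronic energy above the reactant at its lowest located minimum at ωB97M-V/def2-TZVP//B3LYP-D3(BJ)/def2-SVP in the gas phase was 7.6 kcal/mol too low.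

B: Is there a second place to count from?

A: The path has its own end to count from, with a 40.6 kcal/mol barrier in electronic energy above the minimum at the reactant end of the path at ωB97M-V/def2-TZVP//B3LYP-D3(BJ)/def2-SVP in the gas phase.

B: What happens on the same geometries with other methods?

A: With the saddle point and the minima on both sides kept as optimised at B3LYP-D3(BJ)/def2-SVP, the barrier in electronic energy above the reactant at its lowest located minimum in the gas phase comes to 33.4 kcal/mol at B3LYP-D3(BJ)/def2-SVP, 32.6 kcal/mol at B3LYP-D3(BJ)/def2-TZVP, 37.5 kcal/mol at M06-2X/6-311+G(d,p), 37.4 kcal/mol at ωB97X-D/6-311+G(d,p) and 40.6 kcal/mol at ωB97M-V/def2-TZVP.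

B: How does each compare with the level of the geometry?

A: Take the same functional first: in electronic energy in the gas phase, the change from B3LYP-D3(BJ)/def2-SVP to B3LYP-D3(BJ)/def2-TZVP//B3LYP-D3(BJ)/def2-SVP moves the barrier, counted from the reactant at its lowest located minimum, by 0.8 kcal/mol, which counts as about the same. Next, in electronic energy in the gas phase, the change from B3LYP-D3(BJ)/def2-SVP to M06-2X/6-311+G(d,p)//B3LYP-D3(BJ)/def2-SVP raises the barrier, counted from the reactant at its lowest located minimum, by 4.1 kcal/mol. Then, in electronic energy in the gas phase, the change from B3LYP-D3(BJ)/def2-SVP to ωB97X-D/6-311+G(d,p)//B3LYP-D3(BJ)/def2-SVP raises the barrier, counted from the reactant at its lowest located minimum, by 4.0 kcal/mol.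

B: Where does the step lead?

A: The path ends at a reaction energy in electronic energy between the minima at the two ends of the path at ωB97M-V/def2-TZVP//B3LYP-D3(BJ)/def2-SVP in the gas phase that comes to 17.3 kcal/mol. The geometry's own method has a reaction energy in electronic energy between the minima at the two ends of the path at B3LYP-D3(BJ)/def2-SVP in the gas phase that comes to 8.0 kcal/mol. The products stand at a reaction energy in electronic energy between the separate, relaxed molecules of the two sides at ωB97M-V/def2-TZVP//B3LYP-D3(BJ)/def2-SVP in the gas phase that comes to 22.2 kcal/mol. The blind forecast of 8.0 kcal/mol for the reaction energy in electronic energy between the separate, relaxed molecules of the two sides at ωB97M-V/def2-TZVP//B3LYP-D3(BJ)/def2-SVP in the gas phase was 14.2 kcal/mol too low.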